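The one bond that has to be broken in the reaction `C[C:4]1(C)[O:9][CH:5]=[C:7]1C=O>>C[C:4](C)=[C:7](C=O)[CH:5]=[O:9]` is O9-C4. Nothing has to be made that joins two atoms not already joined. The step drawn here, read from left to right, is a four-electron ring opening of a 2H-oxete.

The reactant `C[C:4]1(C)[O:9][CH:5]=[C:7]1C=O` is a ring of four atoms, running C4, O9, C5, C7 and back to C4, with O9 as its one heteroatom. The single double bond of this ring joins C5 to C7. C4 is a saturated carbon that carries two methyl groups and is bonded to O9 and to C7. O9 is bonded to C4 and C5 and carries nothing else. C5 carries one hydrogen. C7 carries a formyl group, whose carbon stands outside the ring, so that one single bond links the ring double bond to the carbonyl of that group.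

The product `C[C:4](C)=[C:7](C=O)[CH:5]=[O:9]` is an open chain. The four labelled atoms now run C4, C7, C5, O9. C4 keeps both methyl groups and is doubly bonded to C7. C5 keeps its hydrogen and is an aldehyde carbon, doubly bonded to O9. C7 therefore holds two formyl groups: the one it carried in the reactant and the one built from C5 and O9. The product is an alkene with two methyl groups at one end and two formyl groups at the other.

Taken bond by bond, the account is short. O9-C4 breaks, and it is the one bond that breaks. O9-C5 rises to a double bond. C7-C4 rises to a double bond. C5-C7 drops to a single bond. Each of these last three joins the same two atoms on both sides of the arrow, so no new connection between atoms arises. One molecule goes to one molecule, and no hydrogen moves. At the reacting atoms, then, the carbon end of the breaking bond bears two methyl groups and no hydrogen, its oxygen end bears no group, and the formyl group stands on C7, which is bonded to both C4 and C5.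

How far a bond has come means the share that it has made of its change in Wiberg bond order between the path's two ends; energies are electronic, at B3LYP-D3(BJ)/def2-SVP, in the gas phase, counted from the minimum at the reactant end of the path. This step's barrier is 18.9 kcal/mol and its reaction energy -18.8 kcal/mol. The saddle point has O9-C4 at 2.13 Å (bond order 0.36). At the saddle point the breaking bond has come 62% of its way; its class, 224 steps computed alike, has a median of 48%, with eight of ten from 45% to 57%: this step lies over the upper end of that span. These steps split at their median reaction energy, -27.5 kcal/mol: the more downhill half has its saddle points at a median of 48%, the other half at 51%: 3 points apart, the more downhill half the less far along, but step by step the tie is weak (a correlation of +0.29 between reaction energy and progress; under +0.50): in this class the two halves do not part clearly; this step is of the less downhill half. Three classes computed alike, in the order of their median reaction energies, each with that median and with the median of how far the bonds have come at its saddle points: 33 steps of the kind a transfer of two hydrogens from a dihydroarene to an alkene, drawn as one step: -39.0 kcal/mol, 40%; this step's own class, 224 steps: -27.5 kcal/mol, 48%; 58 steps of the kind a loss of dinitrogen from a diazirine to a carbene: +3.0 kcal/mol, 39%. A next step of this step's class has 9 points to allow for around the class's median: eight of ten or more of its steps keep within that. At the more reliable ωB97M-V/def2-TZVP the median reaction energy for the loss of dinitrogen from a diazirine to a carbene would be about -2 kcal/mol in place of +3.0 kcal/mol, so over half of the steps counted for it are downhill, not uphill.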